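`FC(c1nc2c(cc([c:9]([O-:4])c2[nH]1)F)F)(c1nc2c(n1C)cc(C(NCCOc1ccc(cc1)F)=O)cc2)F.C=C[CH2:2][Br:7]`

How far have O4-C2 and C2-Br7 changed at the transition state of this step, and how high is its barrier? The step as drawn is `FC(c1nc2c(cc([c:9]([O-:4])c2[nH]1)F)F)(c1nc2c(n1C)cc(C(NCCOc1ccc(cc1)F)=O)cc2)F.C=C[CH2:2][Br:7]>>c1(ccc(cc1)OCCNC(c1ccc2c(c1)n(c(n2)C(F)(F)c1nc2c([c:9](c(F)cc2F)[O:4][CH2:2]C=C)[nH]1)C)=O)F.[Br-:7]`. As drawn, the step is a displacement of halide from an alkyl halide by an aryloxide.

The reactants are the substrate, with a formal negative charge on O4, and the allyl bromide. O4 sits on the ring carbon C9, whose neighbours are a carbon bearing fluorine and a fusion carbon bearing the ring nitrogen with its hydrogen. C2 is a methylene carbon that carries Br7 and a vinyl group. One bond forms, O4-C2, and one breaks, C2-Br7; in the product O4 bears the allyl group and Br7 stands alone as bromide.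

From which side does O4 meet C2? The saddle point has O4-C2-Br7 at 168° at the saddle point. Charges and Wiberg bond orders come from GFN2-xTB. Which partner gives electrons? The substrate has given up charge at the saddle point, and the allyl bromide has taken up charge at the saddle point.

How long are the two reacting bonds at the saddle point? The two reference lengths are C2-Br7 at 1.98 Å at the reactant end of the path and O4-C2 at 1.46 Å at the product end. The saddle point itself shows O4-C2 at 2.13 Å and C2-Br7 at 2.41 Å at the saddle point.

How far has each bond changed in terms of bonding? The forming bond has a bond order of 0.23 for O4-C2, and the breaking bond has a bond order of 0.51 for C2-Br7. The link between the ring and the oxygen shows a bond order of 1.33 for C9-O4.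

How high does the barrier lie? Gas-phase free energy (Grimme's treatment of low modes, at 298 K and 1 atm) is meant, counted from the complex of both partners, unless noted. OrbMol v2 (a neural network potential) provided both geometries and energies. The calculation puts the step at a 9.8 kcal/mol barrier. A single initial conformer stands behind the barrier. The potential was built to copy ωB97M-V/def2-TZVPD.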